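At the reactant end of the path, before any bond has started to change, two separate molecules are present: the sulfine `CC(C)/C=[S+]/[O-]` and the alkene `CC(C)=CC=O`. The change to be followed, with its reacting atoms labelled, is `CC(C)/[CH:7]=[S+:5]/[O-:4].C[C:9](C)=[CH:2]C=O>>CC(C)[C@@H:7]1[S:5][O:4][C:9](C)(C)[C@@H:2]1C=O`. The step drawn here, read from left to right, is a 1,3-dipolar cycloaddition of a sulfine (a thiocarbonyl oxide) to an alkene.

The sulfine offers a chain of three reacting atoms. C7 is doubly bonded to S5, and S5 is singly bonded to O4; S5 carries a formal positive charge and O4 a formal negative charge, leaving the molecule neutral overall. C7 bears one hydrogen and an isopropyl group, attached through the branching carbon of that group. S5 and O4 bear no substituents. The alkene offers two reacting atoms, C9 and C2, joined by a double bond. C9 bears two methyl groups and no hydrogen. C2 bears one hydrogen and a formyl group, with the aldehyde carbon bonded directly to C2, which makes this partner an unsaturated aldehyde.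

The labels show how the ends are paired. C7, the isopropyl-bearing end of the sulfine, meets C2, the formyl-bearing carbon of the alkene. O4 meets C9, the carbon with the two methyl groups. Two new bonds therefore form, C7-C2 and O4-C9. C7-S5 drops to a single bond, and C2-C9 drops to a single bond. S5-O4 is drawn as a single bond on both sides of the arrow, and the formal charges on S5 and O4 are gone from the drawn product `CC(C)[C@@H]1SOC(C)(C)[C@@H]1C=O`.

In that product, C7, S5, O4, C9 and C2 are linked in this sequence, and C2 is bonded back to C7, closing a ring. C7 keeps its hydrogen and isopropyl group and C2 keeps its hydrogen and formyl group; both are drawn as stereocentres. C9 keeps its two methyl groups and now carries O4. S5 stands between C7 and O4 as a plain ring sulfur. At the saddle point of this step the reacting atoms form a ring of five atoms, and the transition state is endo, with the formyl group's carbonyl s-trans to the reacting C2-C9 double bond.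

At B3LYP-D3(BJ)/def2-SVP in the gas phase: electronic energies, counted from the complex of the two partners; a bond's progress is the share made of its change in Wiberg bond order between the path's two ends. The barrier comes to 14.5 kcal/mol, the reaction energy to -23.9 kcal/mol. At the saddle point C7-C2 measures 2.32 Å (bond order 0.32) and O4-C9 measures 2.01 Å (bond order 0.38). On the mean the two forming bonds have come 37% of their way at the saddle point; the 299 steps of its class computed alike show a median of 37%, eight of ten between 33% and 39%: this step lies inside that span. Halved at the median of their reaction energies, -30.6 kcal/mol, these steps show a median of 36% at the saddle points of the more downhill half and of 38% in the other half: in this class the bonds have come less far at the saddle points of the more downhill steps; this step is of the less downhill half. Three classes computed alike, in the order of their median reaction energies, each with that median and with the median of how far the bonds have come at its saddle points: a 1,3-dipolar cycloaddition of an azomethine ylide to an alkyne, 123 steps: -67.2 kcal/mol, 21%; this step's class, 299 steps: -30.6 kcal/mol, 37%; an ester pyrolysis (syn elimination of an acid from a carboxylic or carbonic ester), 54 steps: +9.6 kcal/mol, 53%. A next step of this step's class has 4 points to allow for around the class's median: eight of ten or more of its steps keep within that; less far the more downhill that next step is. At the more reliable ωB97M-V/def2-TZVP the median reaction energy for this step's class would be about -27 kcal/mol in place of -30.6 kcal/mol.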